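`FC(F)(F)OC[C@@:6]1([Cl:5])[N:2]=[N:3]1>>FC(F)(F)OC[C:6][Cl:5].[N:2]#[N:3]`

`c1ccc(CC[C@@:6]2([Cl:5])[N:2]=[N:3]2)cc1>>c1ccc(CC[C:6][Cl:5])cc1.[N:2]#[N:3]`

As drawn, from left to right, either reaction is a loss of dinitrogen from a diazirine to a carbene.

Same in both: a three-membered ring of C6, N2 and N3, with a double bond between N2 and N3 and C6 as the ring's single carbon. Outside the ring, C6 bears Cl5 and a side chain, and the chain atom bonded to C6 is a methylene carbon in both members. The bond changes as drawn are shared too. C6-N2 breaks and C6-N3 breaks in the same step, and no new bond forms. The N2-N3 double bond of the ring becomes the triple bond of dinitrogen.

One thing differs: the group on that methylene. In the trifluoromethoxy member it is an oxygen carrying a carbon with three fluorines. In the benzyl member it is a second methylene carrying a phenyl ring. Either way, the changed group stands one carbon away from C6, on an atom that is itself outside the ring, and none of its atoms is among the labelled ones. Each member gives dinitrogen plus a carbene in which C6 has two neighbours, Cl5 and the methylene carbon, with the side chain intact.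

Gaps of 1.0 kcal/mol or less are left uncalled; all barriers here come from one level, B3LYP-D3(BJ)/def2-SVP, in the gas phase; both members' barriers are counted from the reactant at its lowest located minimum; both kinds of energy rest on the geometries computed at B3LYP-D3(BJ)/def2-SVP, and the harmonic frequencies are computed there too; 298.15 K and 1 atm, ideal gas, are the conditions of the free energies.

The barriers in electronic energy are 31.8 kcal/mol for the trifluoromethoxy member and 35.6 kcal/mol for the benzyl member; between the two lies a gap of 3.8 kcal/mol, the trifluoromethoxy member being the lower.

The trifluoromethoxy member's barrier stands at 30.1 kcal/mol and the benzyl member's at 32.9 kcal/mol in free energy: the trifluoromethoxy member has the lower barrier, by 2.8 kcal/mol.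

The change from electronic energy to free energy moves the trifluoromethoxy member's barrier by -1.7 kcal/mol and the benzyl member's by -2.7 kcal/mol; the benzyl member's barrier less the trifluoromethoxy member's makes a gap of +3.8 kcal/mol before the change and of +2.8 kcal/mol after, a move of 1.0 kcal/mol.

Taking the counted pairs of the class together, 102 pairs of 78 reactions, by size, the median move is 2.3 kcal/mol for a barrier and 0.5 kcal/mol for a gap, and eight gaps of ten move by 1.2 kcal/mol or less; among the 60 pairs with a called gap in electronic energy the order is the same in free energy for 50, the other way round for none and too close to call for 10; this pair is among those counted.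

As for a further pair of this class, the gap in electronic energy stands for the gap in free energy, give or take 1.2 kcal/mol in eight cases of ten; against a gap's 0.5 kcal/mol, a barrier's own median move is 2.3 kcal/mol: twice as much or more; none of these numbers says how accurate the harmonic treatment is.

Worked on this pair: a move of 1.0 kcal/mol, within the allowance of 1.2 kcal/mol; the pair's order holds: the trifluoromethoxy member has the lower barrier in electronic energy and in free energy.

How often such an estimate holds was counted on some computed cases of the class; for further cases it may hold less often.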